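`C[NH:6][CH2:1][NH:8][CH:9]=O`

A methyl group and one hydrogen sit on N6, a formyl group and one hydrogen sit on N8, and a methylene carbon, C1, joins the two nitrogens in the reactant of `C[NH:6][CH2:1][NH:8][CH:9]=O>>[NH:8]=[CH2:1].C[NH:6][CH:9]=O`. In this step, as in every member of its class, a carbon-nitrogen bond forms, two carbon-nitrogen bonds break and a carbon-nitrogen single bond becomes a double bond; the members are steps that start from one molecule, all from a public data set and recomputed here. The class takes in which changing bonds share an atom and leaves out all else in a structure; in size the members go up to 10 non-hydrogen atoms. The reactant is a single open-chain molecule, with a secondary amine nitrogen at N6 and a formamide nitrogen at N8. Its heavy-atom chain runs from the methyl carbon through N6, C1 and N8 to C9, the formyl carbon, which bears one hydrogen and a doubly bonded oxygen. Two atoms of this chain, C1 and N8, stand between N6 and C9. N6-C9 is the new bond that forms, and N8-C9 breaks, so the formyl group passes from N8 to N6. C1-N6 breaks, and C1-N8 rises to a double bond. At the saddle point the reacting atoms N6, C1, N8 and C9 form a ring of four atoms. Two molecules result: methanimine, in which the new double bond joins C1, bearing two hydrogens, to N8, bearing one; and a formamide in which N6 now bears the methyl group, the formyl group and one hydrogen. Both barriers are electronic energies in the gas phase, counted from the minimum at the reactant end of the path, on geometries from B3LYP-D3(BJ)/def2-SVP. At B3LYP-D3(BJ)/def2-SVP this step's barrier is 68.3 kcal/mol, at ωB97M-V/def2-TZVP 67.8 kcal/mol: a move by -0.5 kcal/mol. Over 162 steps of the class, computed alike, that change has a median of +0.1 kcal/mol; its middle eight tenths run from -2.4 kcal/mol to +4.5 kcal/mol: this step lies inside that span. In the median the class hardly moves, by +0.1 kcal/mol: what matters is the allowance; what carries over to a next step computed alike is the barrier at B3LYP-D3(BJ)/def2-SVP plus the class's median, with an allowance of 4.4 kcal/mol, as an estimate of the barrier at ωB97M-V/def2-TZVP: in the class itself that held for eight of ten or more of the steps. With nothing added this step's barriers at B3LYP-D3(BJ)/def2-SVP and at ωB97M-V/def2-TZVP lie 0.5 kcal/mol apart; once the median is added the distance is 0.6 kcal/mol (the sum: 68.4 kcal/mol): within the allowance; on this step the median added makes the miss larger, not smaller. This step belongs to the 162 steps counted.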